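The case concerns the reaction `COC(=O)[N:4]=[N+:6]=[N-:8].C[C:3](C1CCC1)=[CH2:7]>>COC(=O)[N:4]1[N:6]=[N:8][C@:3](C)(C2CCC2)[CH2:7]1`. The azide `COC(=O)[N:4]=[N+:6]=[N-:8]` carries a methoxycarbonyl group on N4, and the alkene `[CH2:7]=[C:3](C)C1CCC1` has an unsubstituted methylene end at C7, while C3 bears a methyl group and a cyclobutyl ring. Two bonds form, N4-C7 and N8-C3, and the atoms N4, N6, N8, C3 and C7 close a ring of five. The second member starts from the alkene `[CH2:7]=[C:3](C)C1OCCO1` and the same azide: the cyclobutyl ring on C3 gives way to a 1,3-dioxolan-2-yl ring, whose carbon attached to C3 bears two oxygen atoms. The one change thus sits directly on an atom that gains a bond.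

From these structures the forecaster reasoned that the azide would react mainly through its low-lying empty orbital. It reasoned that the barrier would depend on how well the alkene could push electrons toward the azide. The forecaster judged the cyclobutyl ring to be a plain alkyl substituent that would donate weakly through its bonds. The two oxygen atoms of the other ring were expected to pull density out of the alkene through the bonds and to weaken that push. The forecaster concluded that the cyclobutyl member would have the lower barrier, and that the gap between the two would be moderate.

The level is ωB97M-V/def2-TZVP//B3LYP-D3(BJ)/def2-SVP in the gas phase, the energies are given in electronic energy and a barrier is counted from the separated molecules, unless something else is named. The blind forecast that the cyclobutyl member would have the lower barrier does not hold: the barrier in electronic energy above the separated molecules at ωB97M-V/def2-TZVP//B3LYP-D3(BJ)/def2-SVP in the gas phase for the 1,3-dioxolan-2-yl member, 20.5 kcal/mol, is lower than that for the cyclobutyl member, 21.8 kcal/mol. As for the size of the gap, the blind forecast of 1.5 kcal/mol for the gap by which the cyclobutyl member would lie below the other, both barriers taken in electronic energy above the separated molecules at ωB97M-V/def2-TZVP//B3LYP-D3(BJ)/def2-SVP in the gas phase, came out 2.8 kcal/mol too large. Stated directly, the barrier in electronic energy above the separated molecules at ωB97M-V/def2-TZVP//B3LYP-D3(BJ)/def2-SVP in the gas phase of the 1,3-dioxolan-2-yl member lies 1.3 kcal/mol below that of the cyclobutyl member.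

Then the transition states. By bond order is meant the Wiberg bond order in the IAO basis, at B3LYP-D3(BJ)/def2-SVP. The bond that ends on the varied atom is N8-C3; its partner N4-C7 ends on the methylene carbon C7. How far has each of them come in the two members, and how evenly? The two members are about the same in the mean share of their change in bond order that the two forming bonds have made, the share of its change in bond order that N4-C7 has made, the share of its change in bond order that N8-C3 has made and the synchronicity, all at the transition state. As for the position on the path, the transition state is early in both members.

The step ends in the rings `COC(=O)[N:4]1[CH2:7][C@@:3](C)(C2CCC2)[N:8]=[N:6]1` and `COC(=O)[N:4]1[CH2:7][C@@:3](C)(C2OCCO2)[N:8]=[N:6]1`, each with the varied group still on C3 beside the methyl group. For the two ends of the path, the reaction energy in electronic energy between the separate, relaxed molecules of the two sides at ωB97M-V/def2-TZVP//B3LYP-D3(BJ)/def2-SVP in the gas phase for the cyclobutyl member, -33.6 kcal/mol, and that for the 1,3-dioxolan-2-yl member, -34.5 kcal/mol, are about the same. One further comparison concerns the barriers themselves: the barrier in electronic energy above the separated molecules at B3LYP-D3(BJ)/def2-SVP in the gas phase for the cyclobutyl member, 14.1 kcal/mol, and that for the 1,3-dioxolan-2-yl member, 13.2 kcal/mol, are about the same.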